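Start with what you can see in the drawing, `C[C:2](C)([CH2:4]C(F)F)[N+:8](C)(C)[O-:3]>>C[C:2](C)=[CH:4]C(F)F.C[N:8](C)[OH:3]`, and ask which groups sit on the reacting atoms. C2 carries two methyl groups and the nitrogen N8. N8 is formally positive, has two methyl groups of its own and is bonded to O3, which is formally negative. Next to C2 stands C4, which carries H4, a second hydrogen and a difluoromethyl group.

Which bonds have to change? On the right-hand side the former H4 sits on O3, so H4-O3 forms. H4-C4 breaks, C2-N8 breaks, and C4-C2 rises to a double bond. The two molecules that leave the step are `CC(C)=CC(F)F` and `CN(C)O`.

As drawn, from left to right, this step is a Cope elimination.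

Where does the geometry come from? The saddle point and the minima on both sides were optimised at B3LYP-D3(BJ)/def2-SVP in gas phase, and every other level you meet today is a single point on those geometries. You have two open questions. How high is the barrier at each level, and on which side of zero does the reaction energy lie?

One convention before we begin: unless the sentence names something else, read every energy as electronic energy at B3LYP-D3(BJ)/def2-SVP in the gas phase and every barrier as measured from the reactant at its lowest located minimum.

The level of the geometry itself gives a barrier of 13.7 kcal/mol at B3LYP-D3(BJ)/def2-SVP in the gas phase, in electronic energy, above the reactant at its lowest located minimum. And the two sides of the reaction? Between them the calculation has a reaction energy of 5.8 kcal/mol at B3LYP-D3(BJ)/def2-SVP in the gas phase, in electronic energy, between the separate, relaxed molecules of the two sides.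

Now go through the single points, one functional after another. Your first stop is B3LYP/6-31G(d). The saddle point there stands at a barrier of 16.3 kcal/mol at B3LYP/6-31G(d)//B3LYP-D3(BJ)/def2-SVP in the gas phase, in electronic energy, above the reactant at its lowest located minimum. How large is the shift? In electronic energy in the gas phase, the change from B3LYP-D3(BJ)/def2-SVP to B3LYP/6-31G(d)//B3LYP-D3(BJ)/def2-SVP raises the barrier, counted from the reactant at its lowest located minimum, by 2.6 kcal/mol. What about the two sides? This single point yields a reaction energy of -1.7 kcal/mol at B3LYP/6-31G(d)//B3LYP-D3(BJ)/def2-SVP in the gas phase, in electronic energy, between the separate, relaxed molecules of the two sides.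

Next, stay with the functional of the geometry and change the basis set, which brings you to B3LYP-D3(BJ)/def2-TZVP. Here you find a barrier of 16.4 kcal/mol at B3LYP-D3(BJ)/def2-TZVP//B3LYP-D3(BJ)/def2-SVP in the gas phase, in electronic energy, above the reactant at its lowest located minimum. Set against the starting level, in electronic energy in the gas phase, the change from B3LYP-D3(BJ)/def2-SVP to B3LYP-D3(BJ)/def2-TZVP//B3LYP-D3(BJ)/def2-SVP raises the barrier, counted from the reactant at its lowest located minimum, by 2.7 kcal/mol. The two sides are separated by a reaction energy of 1.4 kcal/mol at B3LYP-D3(BJ)/def2-TZVP//B3LYP-D3(BJ)/def2-SVP in the gas phase, in electronic energy, between the separate, relaxed molecules of the two sides.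

Now change the functional, and take PBE0-D3(BJ)/def2-TZVP. What stands there for the saddle point? You read a barrier of 17.8 kcal/mol at PBE0-D3(BJ)/def2-TZVP//B3LYP-D3(BJ)/def2-SVP in the gas phase, in electronic energy, above the reactant at its lowest located minimum. And the shift? In electronic energy in the gas phase, the change from B3LYP-D3(BJ)/def2-SVP to PBE0-D3(BJ)/def2-TZVP//B3LYP-D3(BJ)/def2-SVP raises the barrier, counted from the reactant at its lowest located minimum, by 4.1 kcal/mol. For the two sides, the calculation has a reaction energy of 5.8 kcal/mol at PBE0-D3(BJ)/def2-TZVP//B3LYP-D3(BJ)/def2-SVP in the gas phase, in electronic energy, between the separate, relaxed molecules of the two sides.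

One level remains, M06-2X/6-311+G(d,p). Its single point on the saddle point comes out as a barrier of 23.0 kcal/mol at M06-2X/6-311+G(d,p)//B3LYP-D3(BJ)/def2-SVP in the gas phase, in electronic energy, above the reactant at its lowest located minimum. What is the shift this time? In electronic energy in the gas phase, the change from B3LYP-D3(BJ)/def2-SVP to M06-2X/6-311+G(d,p)//B3LYP-D3(BJ)/def2-SVP raises the barrier, counted from the reactant at its lowest located minimum, by 9.3 kcal/mol. And on which side of zero do the products lie here? This last single point yields a reaction energy of 7.3 kcal/mol at M06-2X/6-311+G(d,p)//B3LYP-D3(BJ)/def2-SVP in the gas phase, in electronic energy, between the separate, relaxed molecules of the two sides.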